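`C[C:2](=[O:7])[NH:8][C:4](C)(C)C>>[H]/[N:8]=[C:2](\C)[O:7][C:4](C)(C)C`

As drawn, the reactant is an amide with an acetyl group on one side of nitrogen and a tert-butyl group on the other; the product is an imidate ester in which the tert-butyl group sits on oxygen. C4-O7 forms and C4-N8 breaks, and the reacting atoms make a ring of four atoms at the transition state.

Reactant end of the path, transition state, product end: in that order, the Wiberg orders (IAO basis, at B3LYP-D3(BJ)/def2-SVP) of the bonds that change: C4-O7 0.00, 0.29, 0.87; C4-N8 0.95, 0.26, 0.00; N8-C2 1.23, 1.58, 1.82; C2-O7 1.68, 1.38, 1.09.

C4-N8 joins the quaternary carbon of the tert-butyl group to the amide nitrogen, and C4-O7 joins that same carbon to the oxygen drawn as a carbonyl oxygen in the reactant. In the calculation, among the bonds that form or break the one furthest along at the transition state is C4-N8, which breaks, at 73% of its change in bond order; the one least far along is C4-O7, which forms, at 34%.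

The transition state has a single imaginary frequency of 370i cm-1; of the stretching of the two forming and breaking bonds in that mode C4-N8 makes up the largest share, 59%.

Atom by atom, the IAO charge, at B3LYP-D3(BJ)/def2-SVP, in e at the reactant end of the path, the transition state, the product end: C4 0.16, 0.29, 0.25; N8 -0.33, -0.56, -0.52; C2 0.42, 0.39, 0.36; O7 -0.51, -0.53, -0.36.

N8 is the nitrogen that carries one hydrogen on both sides of the arrow, bonded to the acetyl carbon throughout. By the computed charges, among the labelled atoms N8 has become more negative by 0.23 e on the way to the transition state, more than any other.

C4 is the central carbon of the tert-butyl group, with three methyl groups next to it. For this atom, on the way to the transition state C4 has become more positive by 0.13 e: the largest such shift among the labelled atoms.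

Reactant end of the path, transition state, product end: in that order, the sum of the Wiberg orders of the changing bonds that end at one atom: N8 (C4-N8 and N8-C2): 2.18, 1.84, 1.82, the transition state's neither the lowest nor the highest of the three by as much as 0.10; C4 (C4-O7 and C4-N8): 0.95, 0.55, 0.87, the transition state's the lowest of the three.

For the passage of the tert-butyl group from nitrogen to oxygen the calculation gives a barrier of 71.6 kcal/mol in electronic energy above the minimum at the reactant end of the path at ωB97M-V/def2-TZVP//B3LYP-D3(BJ)/def2-SVP in the gas phase.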